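In the reactant `C#C[CH:9]([CH3:6])/[N:4]=[CH:1]\C`, an imine, C9 carries an ethynyl group, the methyl group C6, the hydrogen H9 and the nitrogen N4, and N4 is double-bonded to C1, which carries a hydrogen and a second methyl group. The step as drawn is `C#C[CH:9](/[N:4]=[CH:1]\C)[CH3:6]>>C#C[C-:9]=[N+:4]=[CH:1]C.[CH4:6]`. The bonds that change in this step: a carbon-hydrogen bond forms, a carbon-carbon bond breaks, a carbon-hydrogen bond breaks and a carbon-nitrogen single bond becomes a double bond; the members of its class, steps that start from one molecule, drawn from two public data sets and recomputed here, share this pattern. In the steps of one class the same bonds change and the same ones share an atom; the members have at most 10 non-hydrogen atoms. One molecule stands on the left and two on the right: the neutral chain `C#C[C-:9]=[N+:4]=[CH:1]C` and methane, `[CH4:6]`. The reactant has six carbon atoms and one nitrogen atom as its heavy atoms and carries no formal charge. The new bond C6-H9 joins two substituents of one carbon, C9. C6-C9 breaks and C9-H9 breaks in the same step, and these two bonds take C6 and H9 away from C9 as one molecule of methane. At the saddle point three of the five named atoms form a ring, and the other two lie outside it. New in the organic product is the double bond at C9: C9-N4 rises to a double bond, and N4 now stands between two double bonds, one to C9 and one to C1. N4 bears a formal positive charge and C9 a formal negative charge, with the ethynyl group as the one carbon substituent left on C9. The two barriers told here count from the minimum at the reactant end of the path; in this class one molecule passes through the saddle point; all at B3LYP-D3(BJ)/def2-SVP, geometries and harmonic frequencies too, as an ideal gas at 298.15 K and 1 atm. A free energy of activation holds more than the electronic barrier: the changes in zero-point energy and thermal enthalpy, and the entropy change times minus the temperature. -6.1 kcal/mol: that is the correction of this step, whose barrier is 68.4 kcal/mol in electronic energy and 62.3 kcal/mol in free energy. The entropy term alone comes to -1.4 kcal/mol: a single molecule keeps its translation and nearly all its rotation on the way to the saddle point. 89 of this class's steps give a median correction of -5.5 kcal/mol; their middle four fifths span -6.4 kcal/mol to -4.3 kcal/mol; the step told here lies inside that range. On a further step of the class take 5.5 kcal/mol off the electronic barrier and keep a margin of 1.2 kcal/mol: that held in at least four of five counted steps. What the median correction gives here, 62.9 kcal/mol, misses the computed 62.3 kcal/mol by 0.6 kcal/mol: inside the margin. With the geometries unchanged, a better level, ωB97M-V/def2-TZVP, gives this step an electronic barrier of 80.6 kcal/mol.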